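Which groups sit on or next to the reacting atoms of `C[Si](C)(C)[C:5](=[CH2:3])[CH-:6][N+:8](C)=[CH2:7]>>C[Si](C)(C)[C:5]1=[CH:6][N:8](C)[CH2:7][CH2:3]1`? You find a trimethylsilyl group on C5 and a methyl group on N8. The step drawn here, read from left to right, is a 1,5-electrocyclisation of a C-vinyl azomethine ylide. What is the molecule on the left? It is an open chain with no ring. C3 is a methylene end, joined by a double bond to C5. C5 is also bonded to C6, a carbon with one hydrogen and a formal negative charge. C6 is bonded to N8, which carries the formal positive charge and a double bond to C7, the second methylene end. And on the right? You have a five-membered ring with one nitrogen in it and no formal charges. Which bond is new? C7-C3 forms and closes that ring, joining the two methylene ends. Which bond is gone? No connection between two atoms is lost; the double bonds change place instead. C5-C3 drops to a single bond, N8-C7 drops to a single bond, and C6-C5 rises to a double bond. N8 now has three single bonds: to C6, to C7 and to its methyl group. The energies are electronic, in the gas phase; only the level of the energy changes: the geometries are those of B3LYP-D3(BJ)/def2-SVP; a reaction energy is the difference between the reactant and the product, each at its lowest located minimum. From M06-2X/def2-TZVP to ωB97M-V/def2-TZVP this step's reaction energy goes from -45.3 kcal/mol to -48.9 kcal/mol: the reaction energy shifts by -3.6 kcal/mol. Among the 124 steps counted for this class, the median shift is -3.5 kcal/mol, with eight of ten between -4.4 kcal/mol and -2.1 kcal/mol; this step, one of those counted, lies inside that span. For a further step of this class, take 3.5 kcal/mol off the value at M06-2X/def2-TZVP, and the result estimates its reaction energy at ωB97M-V/def2-TZVP, allowing 1.4 kcal/mol (how far the span above reaches from its median); that margin is on the change of level alone. Worked on this step, -45.3 kcal/mol less 3.5 kcal/mol makes -48.8 kcal/mol; the value computed at ωB97M-V/def2-TZVP is -48.9 kcal/mol, 0.1 kcal/mol away, inside the margin.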